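`O=c1o[cH:5][cH:8][cH:7][cH:2]1.Br[CH:9]=[CH2:6]>>O=C1O[C@@H:5]2[CH:8]=[CH:7][C@H:2]1[C@@H:9](Br)[CH2:6]2`

`O=c1o[cH:5][cH:8][cH:7][cH:2]1.Cc1ccc([CH:9]=[CH2:6])cc1>>Cc1ccc([C@H:9]2[C@@H:2]3C(=O)O[C@@H:5]([CH:8]=[CH:7]3)[CH2:6]2)cc1`

Read from left to right, both reactions drawn here are of one class: each is a Diels-Alder reaction of a 2-pyrone with an alkene.

What stays the same in both reactions is the pyrone: a six-membered ring of one oxygen atom, a carbonyl carbon beside it, and four further carbons that each bear a hydrogen. Read around the ring from the carbonyl carbon, these four are C2, C7, C8 and C5, and C5 is bonded to the ring oxygen. The reacting part of the partner is also the same: a carbon-carbon double bond, C9-C6, in which C6 is an unsubstituted methylene end.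

In both the bromo member and the 4-methylphenyl member, two new bonds form, C2-C9 and C5-C6. As drawn, C2-C7 and C8-C5 each drop to a single bond, C9-C6 drops to a single bond, and C7-C8 rises to a double bond.

The one group that is changed sits on C9, an atom that gains a bond. In the bromo member it is a bromine atom. In the 4-methylphenyl member it is a benzene ring joined to C9 through one ring carbon, with a methyl group on the ring carbon opposite.

Each product is a bridged bicyclic lactone, in which three bridges of two atoms each join two bridgehead carbons. C2 and C5 are these bridgeheads. The bridges are the ester group, C7-C8 and C9-C6, and C9 still carries its group, directly bonded to bridgehead C2.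

Gaps of 1.0 kcal/mol or less are left uncalled; both kinds of energy rest on the geometries computed at B3LYP-D3(BJ)/def2-SVP, and the harmonic frequencies are computed there too; the numbers compared are barriers at B3LYP-D3(BJ)/def2-SVP in the gas phase; for either member a barrier is the height above the separated molecules; for the free energies every molecule counts as an ideal gas at 1 atm and 298.15 K; from two separated molecules a barrier in free energy also counts the free motion that is lost when the two move as one at the saddle point, which the electronic energy leaves out.

In electronic energy, the bromo member has a barrier of 17.2 kcal/mol and the 4-methylphenyl member one of 13.3 kcal/mol; the gap is 3.9 kcal/mol, and the lower barrier is the 4-methylphenyl member's.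

The barriers in free energy are 31.8 kcal/mol for the bromo member and 28.2 kcal/mol for the 4-methylphenyl member: the two lie 3.6 kcal/mol apart, and the 4-methylphenyl member has the lower barrier.

The change from electronic energy to free energy moves the bromo member's barrier by +14.6 kcal/mol and the 4-methylphenyl member's by +14.9 kcal/mol; taken as the 4-methylphenyl member's barrier less the bromo member's, the gap is -3.9 kcal/mol in electronic energy and -3.6 kcal/mol in free energy, a move of 0.3 kcal/mol.

Among 183 counted pairs that 132 reactions of the class form, 15.0 kcal/mol is the median size of a barrier's move and 0.4 kcal/mol that of a gap's; eight of ten gaps move by 0.7 kcal/mol or less; of the 132 pairs whose gap is called in electronic energy, the order in free energy is the same in 119, the reverse in 1 and too close to call in 12; this pair is one of those counted.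

If a further pair of this class is in question, what the gap is in electronic energy serves as the estimate in free energy, and eight of ten stay within 0.7 kcal/mol of that; the barriers themselves move at least twice as far: 15.0 kcal/mol in the median against 0.4 kcal/mol; the 0.7 kcal/mol comes from the spread of the gaps' moves and says nothing of the error of the harmonic treatment.

Worked on this pair: a move of 0.3 kcal/mol, within the allowance of 0.7 kcal/mol; the pair's order holds: the 4-methylphenyl member has the lower barrier in electronic energy and in free energy.

How often such an estimate holds was counted on some computed cases of the class; for further cases it may hold less often.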